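The first thought on seeing the structures goes to what is drawn: `N#Cc1ccc([N:2]=[N+:6]=[N-:4])cc1.CC(=O)[C:9]#[CH:3]>>CC(=O)[c:9]1[n:2](-c2ccc(C#N)cc2)[n:6][n:4][cH:3]1`. As drawn, from left to right, this step is a 1,3-dipolar cycloaddition of an azide to an alkyne. Partner A is `N#Cc1ccc([N:2]=[N+:6]=[N-:4])cc1`, which bears N2, N4 and N6, and partner B is `[CH:3]#[C:9]C(C)=O`, which bears C3 and C9. The azide chain runs from N2 through N6 to N4, and N2 sits on the benzene ring that also carries the cyano group. On the other molecule, C9 carries the acetyl group and C3 carries the terminal hydrogen. N2-C9 and N4-C3 form, and the new ring has five members: N2, N6, N4, C3 and C9.

From these structures alone, the forecaster reasoned that the pi systems of both molecules would be redistributed into the new ring. It concluded that the step should release a great deal of energy. The forecaster inferred that the transition state would therefore lie early, with both forming bonds still long.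

The lengths came next in that reasoning. The forecaster argued that the acetyl group on C9 would polarize the triple bond and make C3 the electrophilic end. It mistakenly reasoned that N4 would carry the largest nucleophilic character and that N2 would be the more electrophilic end of the azide, when in fact the substituted N2 is the nucleophilic end and the terminal N4 the electrophilic one. To the forecaster, on that mistaken premise, the pairing of N4 with C3 and of N2 with C9 would match nucleophile to electrophile. It expected N4-C3 to be noticeably more advanced than N2-C9 at the transition state. The forecaster thought that contact between the aryl ring on N2 and the acetyl group on C9 would hold N2-C9 back further. It guessed a distance for each forming bond on those grounds.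

For the barrier, the forecaster reasoned that the acetyl group should lower the accepting orbital of the alkyne and speed the step. It expected the cyano group to make the azide a poorer donor and to work the other way. The forecaster concluded that the two influences would partly offset each other, and it guessed a height for the barrier from that balance.

The calculation can now speak to these points, starting from the separate molecules. It places the HOMO of partner A at -6.9 eV at B3LYP-D3(BJ)/def2-SVP and the LUMO of partner A at -2.1 eV at B3LYP-D3(BJ)/def2-SVP. Beside these stand the HOMO of partner B at -7.4 eV at B3LYP-D3(BJ)/def2-SVP and the LUMO of partner B at -1.8 eV at B3LYP-D3(BJ)/def2-SVP. The two possible pairings of these orbitals come to a gap of 5.1 eV from the HOMO of partner A to the LUMO of partner B at B3LYP-D3(BJ)/def2-SVP and a gap of 5.3 eV from the HOMO of partner B to the LUMO of partner A at B3LYP-D3(BJ)/def2-SVP.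

The energies of the step come next. Here the level is ωB97M-V/def2-TZVP//B3LYP-D3(BJ)/def2-SVP in the gas phase, energies are told in electronic energy and a barrier is measured from the separated molecules, save where something else is named. Between the two ends of the step lies a -72.2 kcal/mol reaction energy in electronic energy between the separate, relaxed molecules of the two sides at ωB97M-V/def2-TZVP//B3LYP-D3(BJ)/def2-SVP in the gas phase. For the climb to the saddle point, the calculation has a barrier that comes to 17.2 kcal/mol in electronic energy above the separated molecules at ωB97M-V/def2-TZVP//B3LYP-D3(BJ)/def2-SVP in the gas phase. The blind forecast of 19.0 kcal/mol for the barrier in electronic energy above the separated molecules at ωB97M-V/def2-TZVP//B3LYP-D3(BJ)/def2-SVP in the gas phase turned out 1.8 kcal/mol too high, which counts as a hit.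

The geometry of the saddle point answers the question of the distances. The optimised structure has an N4-C3 distance of 2.07 Å at the transition state, set against an N4-C3 distance of 1.35 Å at the product end of the path. The blind forecast of 2.15 Å for N4-C3 at the transition state turned out 0.08 Å too long, which counts as a hit. The second forming bond shows an N2-C9 distance of 2.26 Å, set against an N2-C9 distance of 1.38 Å at the product end of the path. The blind forecast of 2.38 Å for N2-C9 at the transition state turned out 0.12 Å too long, which counts as a hit. N4-C3 at the transition state, 2.07 Å, is shorter than N2-C9, 2.26 Å.

Distances are one measure of the saddle point, and electron sharing between the atoms is another. The bond orders are of Wiberg's kind, in the IAO basis and the charges are IAO charges, at B3LYP-D3(BJ)/def2-SVP. The bond order of N4-C3 at the transition state, 0.34, is larger than that of N2-C9, 0.24. Inside the two partners, the computed structure has an N6-N4 bond order of 2.10 at the transition state and a C9-C3 bond order of 2.48.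

What remains is how far the step has travelled on reaching the saddle point. N4-C3 has covered 25% of the way to its product bond order, and N2-C9 has covered 20% of the way to its product bond order. On average the two forming bonds stand at 22% of their change in bond order. Across the two forming bonds, the calculation records a synchronicity of 0.89 at the transition state. The path has a single stage. The blind forecast that the transition state would be early holds: the saddle point is early.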